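On the left of `C[C:4]([O:7][C@H:8](c1cccc(Cl)c1)[CH:9]=[CH2:6])=[CH2:3]>>C[C:4](=[O:7])[CH2:3][CH2:6]/[CH:9]=[CH:8]/c1cccc(Cl)c1`, C8 carries the chlorophenyl ring, the oxygen O7 and the alkene carbon C9, while C4 carries a methyl group, O7 and the methylene end C3. The other methylene end, C6, sits on C9. C3 and C6 bear hydrogens alone, and the aryl group stands directly on a carbon of the bond that breaks.

What changes between the two sides? C3-C6 forms and O7-C8 breaks. C4-O7 rises to a double bond and C8-C9 rises to a double bond, while C3-C4 drops to a single bond and C9-C6 drops to a single bond. The methyl group ends up on a ketone carbon, and the aryl group ends up on an alkene. The step drawn here, read from left to right, is a Claisen-type [3,3]-sigmatropic rearrangement of an allyl vinyl or allyl aryl ether, sulfide or amine.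

Where were the structures found? The saddle point and the minima on both sides were optimised at B3LYP-D3(BJ)/def2-SVP. At the saddle point, the reacting atoms form a ring of six atoms, in a boat shape. Every other level here is a single point on those structures. Three questions stay open: how high is the barrier at each level, what energy separates the two ends, and how far does each level stand from the level of the optimisation?

The setting, unless another is named: electronic energy, B3LYP-D3(BJ)/def2-SVP, the gas phase, with a barrier measured from the reactant at its lowest located minimum.

How high is the barrier at the level of the optimisation? The step faces a 26.3 kcal/mol barrier above the reactant at its lowest located minimum, in electronic energy at B3LYP-D3(BJ)/def2-SVP in the gas phase.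

What comes of a change of basis set alone? Here the step faces a 24.1 kcal/mol barrier above the reactant at its lowest located minimum, in electronic energy at B3LYP-D3(BJ)/def2-TZVP//B3LYP-D3(BJ)/def2-SVP in the gas phase.

And with another functional on the original basis set? This single point gives a 34.9 kcal/mol barrier above the reactant at its lowest located minimum, in electronic energy at ωB97X-D/def2-SVP//B3LYP-D3(BJ)/def2-SVP in the gas phase.

What separates the two ends of the step? The optimised minima give a -23.2 kcal/mol reaction energy between the reactant and the product, each at its lowest located minimum, in electronic energy at B3LYP-D3(BJ)/def2-SVP in the gas phase. With the change of basis set, the step has a -23.1 kcal/mol reaction energy between the reactant and the product, each at its lowest located minimum, in electronic energy at B3LYP-D3(BJ)/def2-TZVP//B3LYP-D3(BJ)/def2-SVP in the gas phase. With the change of functional, it has a -24.0 kcal/mol reaction energy between the reactant and the product, each at its lowest located minimum, in electronic energy at ωB97X-D/def2-SVP//B3LYP-D3(BJ)/def2-SVP in the gas phase.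

How far does each single-point barrier stand from that of the optimisation? For the change of basis set, set against B3LYP-D3(BJ)/def2-SVP, B3LYP-D3(BJ)/def2-TZVP//B3LYP-D3(BJ)/def2-SVP lowers the barrier, counted from the reactant at its lowest located minimum, by 2.2 kcal/mol; both barriers are in electronic energy in the gas phase.

For the change of functional, set against B3LYP-D3(BJ)/def2-SVP, ωB97X-D/def2-SVP//B3LYP-D3(BJ)/def2-SVP raises the barrier, counted from the reactant at its lowest located minimum, by 8.6 kcal/mol; both barriers are in electronic energy in the gas phase.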